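Two new bonds have to be made when `COc1cccc([C:8]#[N+:1][O-:9])c1` meets `C[C:2]#[CH:7]`: one from C8 and one from O9, each to a carbon of the triple bond. No bond has to break as drawn. C8-N1 and C2-C7, each drawn triple, become bonds of a new ring. In the chain of C8, N1 and O9, which hangs on the ring with the methoxy group, N1 bears the positive formal charge and O9 the negative one. In the other molecule, C2 carries the methyl group and C7 carries a hydrogen.

In which ways can these atoms pair up? C8 can bond to C2 while O9 closes on C7: that is `COc1cccc([C:8]#[N+:1][O-:9])c1.C[C:2]#[CH:7]>>COc1cccc(-[c:8]2[n:1][o:9][cH:7][c:2]2C)c1`, the substituted carbon at carbon path, ending in `COc1cccc(-[c:8]2[n:1][o:9][cH:7][c:2]2C)c1`. Or C8 can bond to C7 while O9 closes on C2: that is `COc1cccc([C:8]#[N+:1][O-:9])c1.C[C:2]#[CH:7]>>COc1cccc(-[c:8]2[n:1][o:9][c:2](C)[cH:7]2)c1`, the substituted carbon at oxygen path, ending in `COc1cccc(-[c:8]2[cH:7][c:2](C)[o:9][n:1]2)c1`. Each product has a ring of five atoms, and the two differ in the neighbour of the methyl-bearing carbon: C8 in one, O9 in the other.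

The progress of the bonds can be put in numbers, and for that bond orders are Wiberg bond orders in the IAO basis, at B3LYP-D3(BJ)/def2-SVP. How far have the bonds come at the transition state of the substituted carbon at carbon path, where the reacting atoms form a ring of five atoms? Here C8 meets the methyl-bearing C2 and O9 meets the hydrogen-bearing C7. The calculation has it that C8-C2 has made 22% of its change in bond order at the transition state of the substituted carbon at carbon path, and that O9-C7 has made 20% of its change in bond order. Put as one figure, the two forming bonds have made 21% of their change in bond order on average. Between the two bonds, C8-C2 and O9-C7 are about equally far along at the transition state of the substituted carbon at carbon path, with a synchronicity of 0.95 at the transition state of the substituted carbon at carbon path.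

And on the rival path, with its own ring of five reacting atoms? Now C8 meets the hydrogen-bearing C7 and O9 meets the methyl-bearing C2. In this optimised structure, C8-C7 has made 22% of its change in bond order at the transition state of the substituted carbon at oxygen path, and O9-C2 has made 15% of its change in bond order. As one figure, the two forming bonds have made 19% of their change in bond order on average. The same structure comes with a synchronicity of 0.81 at the transition state of the substituted carbon at oxygen path.

How high do the two transition states stand? Both paths start from the same two molecules, and their barriers share one zero. For all that comes now, unless the sentence names something else, read every energy as electronic energy at ωB97M-V/def2-TZVP on geometries from B3LYP-D3(BJ)/def2-SVP in the gas phase and every barrier as measured from the separated molecules. The two heights appear best side by side: from the substituted carbon at carbon path to the substituted carbon at oxygen path the barrier in electronic energy above the separated molecules at ωB97M-V/def2-TZVP//B3LYP-D3(BJ)/def2-SVP in the gas phase goes down by 2.0 kcal/mol, from 16.8 kcal/mol to 14.8 kcal/mol. On these barriers, the substituted carbon at oxygen path is favoured over the substituted carbon at carbon path, of the paths computed.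

What sets the two transition states apart? Their place along the path is the next thing to ask about. On this count, the transition state is early in both paths.

Has one set of forming bonds come further on its way? In the calculation, the mean share of their change in bond order that the two forming bonds have made at the transition state of the substituted carbon at carbon path, 21%, and that at the transition state of the substituted carbon at oxygen path, 19%, are about the same.

Do the two forming bonds keep the same balance on both paths? The computed values give the answer: the synchronicity at the transition state of the substituted carbon at carbon path, 0.95, is larger than that at the transition state of the substituted carbon at oxygen path, 0.81.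

Where do the two paths end, once each ring is closed and the products are relaxed? Set beside each other, the reaction energy in electronic energy between the separate, relaxed molecules of the two sides at ωB97M-V/def2-TZVP//B3LYP-D3(BJ)/def2-SVP in the gas phase on the substituted carbon at carbon path, -81.3 kcal/mol, is higher than that on the substituted carbon at oxygen path, -85.5 kcal/mol.

What do the two barriers look like at a second level of theory, the one that supplied the geometries? There, the barrier in electronic energy above the separated molecules at B3LYP-D3(BJ)/def2-SVP in the gas phase on the substituted carbon at carbon path, 13.0 kcal/mol, is higher than that on the substituted carbon at oxygen path, 10.6 kcal/mol.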